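Begin with what is attached to the reacting atoms in `C[C:2](=O)[O:6][N-:8][C:1](=[O:5])[CH2:7]C1CC1>>C[C:2](=O)[O-:6].C1CC1[CH2:7][N:8]=[C:1]=[O:5]`. N8 bears the formal negative charge and has two neighbours: C1, the carbonyl carbon that holds O5, and O6, whose acyl group is built on C2. C1 is also joined to the methylene carbon C7, and C7 carries the cyclopropyl group.

The step drawn here, read from left to right, is a Lossen rearrangement of an O-acyl hydroxamate anion to an isocyanate and a carboxylate ion.

Comparing the two sides, two bonds break and one forms: C7-C1 breaks, N8-O6 breaks, and C7-N8 forms. C1-N8 rises to a double bond. O6 departs with the carboxylate ion.

Three things remain open. Does the path pause at an intermediate, say one in which N8-O6 has gone while C7 still sits on C1? How far has each bond come at the saddle point? And what does the climb cost?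

As for the course of the reaction, the path runs in one stage. What then has to be known is the geometry. The reactant has C7-C1 at 1.53 Å at the reactant end of the path and N8-O6 at 1.46 Å. The optimised structure of the saddle point has 2.08 Å for C7-N8 and 1.74 Å for C7-C1 and 2.19 Å for N8-O6 at the transition state.

Bonds of different kinds start from different lengths, and a common scale is needed to compare them. The charges are IAO charges and the bond orders are of Wiberg's kind, in the IAO basis, at B3LYP-D3(BJ)/ma-def2-SVP (with p functions on hydrogen). On that scale, N8-O6 has covered 74% of the way to its product bond order at the transition state. At C1, C7-C1 has covered 41% of the way to its product bond order. For the new bond, C7-N8 has covered 28% of the way to its product bond order.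

Which bond runs in front along the path? Along the path C7-N8 lags behind N8-O6, and along the path C7-C1 lags behind N8-O6.

Which atom takes up the electrons as N8-O6 stretches? The calculation has a charge of -0.28 e on O6 at the reactant end of the path and a charge of -0.59 e on O6 at the transition state. For N8, the atom with the formal charge, the pair is a charge of -0.41 e on N8 at the reactant end of the path and a charge of -0.31 e on N8 at the transition state.

Where between reactant and product does this point lie? The three forming and breaking bonds have made 48% of their change in bond order on average, and the saddle point is central.

Now the energy. Barriers are counted from the reactant at its lowest located minimum; unless something else is named they are given in electronic energy with zero-point energy, in a conductor-like polarizable continuum model of water, at ωB97M-V/def2-TZVP//B3LYP-D3(BJ)/ma-def2-SVP (with p functions on hydrogen); the geometries were optimised in that medium too. How high is the climb? The calculation gives a 26.4 kcal/mol barrier in electronic energy with zero-point energy above the reactant at its lowest located minimum at ωB97M-V/def2-TZVP//B3LYP-D3(BJ)/ma-def2-SVP (with p functions on hydrogen) in a conductor-like polarizable continuum model of water. And where does the step end? It closes with a reaction energy of -27.6 kcal/mol in electronic energy with zero-point energy between the separate, relaxed molecules of the two sides at ωB97M-V/def2-TZVP//B3LYP-D3(BJ)/ma-def2-SVP (with p functions on hydrogen) in a conductor-like polarizable continuum model of water.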